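`COC(=O)[C:5]1=[C:2](C)[CH2:7][S:4](=O)(=O)[CH2:1]1>>COC(=O)[C:5]([C:2](C)=[CH2:7])=[CH2:1].O=[S:4]=O`

`CC(=O)OC[C:5]1=[C:2](C)[CH2:7][S:4](=O)(=O)[CH2:1]1>>CC(=O)OC[C:5]([C:2](C)=[CH2:7])=[CH2:1].O=[S:4]=O`

Each of the two reactions drawn here, read from left to right, is a cheletropic loss of sulfur dioxide from a 3-sulfolene to a diene.

The single change between the two structures is the group on C5: the methoxycarbonyl member bears a methyl ester there, joined through its carbonyl carbon, and the acetoxymethyl member bears a methylene carbon that carries an acetate oxygen. Each reactant is a five-membered ring of four carbons and one sulfur, with two oxygens on the sulfur and a carbon-carbon double bond across the ring from it. S4 is bonded to the methylene carbons C1 and C7; C1 is bonded to C5, C7 is bonded to C2, and C2, which bears a methyl group, is double-bonded to C5. In both reactions two bonds break, C7-S4 and C1-S4, and no bond forms between atoms that were apart. C7-C2 rises to a double bond, C5-C1 rises to a double bond, and C2-C5 drops to a single bond. The atom that bears the changed group, C5, holds neither of the bonds that break; it is an end of C5-C1 and of C2-C5, and it is the neighbour of C1, which loses its bond to S4. The products are sulfur dioxide, from S4 and its two oxygens, and an open-chain diene with the methylene ends C1 and C7, the methyl group on C2 and the changed group on C5.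

Either member's barrier starts from the reactant at its lowest located minimum; each structure is the one optimised in the gas phase, with the solvent model added by a single-point calculation; the barriers are given in electronic energy, all of them at B3LYP-D3(BJ)/def2-SVP; gaps of 1.0 kcal/mol or less are left uncalled. In the gas phase the calculation gives 22.4 kcal/mol for the methoxycarbonyl member and 18.7 kcal/mol for the acetoxymethyl member; the acetoxymethyl member's is the lower by 3.7 kcal/mol. The methoxycarbonyl member comes to a barrier of 23.6 kcal/mol in a conductor-like polarizable continuum model of toluene, the acetoxymethyl member to one of 19.7 kcal/mol; the acetoxymethyl member's is the lower by 3.9 kcal/mol. The methoxycarbonyl member's barrier moves by +1.2 kcal/mol from the gas phase to the conductor-like model of toluene, the acetoxymethyl member's by +1.0 kcal/mol; the gap, the acetoxymethyl member's barrier less the methoxycarbonyl member's, goes from -3.7 kcal/mol to -3.9 kcal/mol: a move of 0.2 kcal/mol. Over 397 counted pairs, made of 293 reactions of this class, the sizes of the moves have these medians: 0.6 kcal/mol for a barrier, 0.4 kcal/mol for a gap; for eight of ten gaps the move is 0.8 kcal/mol or less; among the 225 pairs with a called gap in the gas phase the order is the same in the conductor-like model of toluene for 197, the other way round for none and too close to call for 28; this pair is one of those counted. Turning to a further pair of the class, the gap in the gas phase stands for the gap in the conductor-like model of toluene, give or take 0.8 kcal/mol in eight cases of ten; the barriers themselves move somewhat further: 0.6 kcal/mol in the median against 0.4 kcal/mol, less than twice as far; how true the continuum model is lies outside these numbers. This pair's own move of the gap, 0.2 kcal/mol, lies within the 0.8 kcal/mol that covers eight cases of ten; the acetoxymethyl member has the lower barrier in the gas phase and in the conductor-like model of toluene alike: the order holds.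

How often such an estimate holds was counted on some computed cases of the class; for further cases it may hold less often.

The gas-phase barriers are better taken from ωB97M-V/def2-TZVP, which on the same geometries gives 36.1 kcal/mol for the methoxycarbonyl member and 32.6 kcal/mol for the acetoxymethyl member.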